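`O=[S:3]1(=O)[CH2:1][CH:8]=[CH:9][C@H:7]1F>>O=[S:3]=O.F/[CH:7]=[CH:9]\[CH:8]=[CH2:1]`

`O=[S:3]1(=O)[CH2:1][CH:8]=[CH:9][C@@H:7]1c1ccc(Cl)cc1>>O=[S:3]=O.Clc1ccc(/[CH:7]=[CH:9]\[CH:8]=[CH2:1])cc1`

The two reactions drawn here belong to one class: read from left to right, each is a cheletropic loss of sulfur dioxide from a 3-sulfolene to a diene.

The ring is the same in the fluoro member and the 4-chlorophenyl member: each reactant is a five-membered ring of one sulfur and four carbons, and the sulfur carries two oxygens. Going round the ring, S3 is bonded to C1, a methylene carbon; C1 to C8; C8 to C9 through the ring's double bond; C9 to C7; and C7 back to S3. The bond changes are also the same in both members. C1-S3 breaks and C7-S3 breaks, so the sulfur leaves the ring with its two oxygens, and no new bond joins two atoms that were apart. C1-C8 rises to a double bond, C9-C7 rises to a double bond, and C8-C9 drops to a single bond. The one group that changes sits on C7, an atom that loses its bond to sulfur: the fluoro member has a fluorine there, and the 4-chlorophenyl member has a benzene ring bonded to C7, with a chlorine at the para position. The products are sulfur dioxide and an open diene with the chain C1, C8, C9, C7, which carries the changed group on C7 and ends in a methylene at C1.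

The zero of both barriers is the reactant at its lowest located minimum; the kind of energy and the level stay the same throughout: electronic energy, at B3LYP-D3(BJ)/def2-SVP; the energies in both media rest on the geometries optimised in the gas phase; two barriers that lie 1.0 kcal/mol or less apart count as too close to call.

In the gas phase the barrier is 17.5 kcal/mol for the fluoro member and 19.1 kcal/mol for the 4-chlorophenyl member: the two lie 1.6 kcal/mol apart, and the fluoro member has the lower barrier.

In a conductor-like polarizable continuum model of acetonitrile one finds a barrier of 19.3 kcal/mol for the fluoro member and of 20.6 kcal/mol for the 4-chlorophenyl member: the fluoro member has the lower one, by 1.3 kcal/mol.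

From the gas phase to the conductor-like model of acetonitrile the fluoro member's barrier moves by +1.8 kcal/mol and the 4-chlorophenyl member's by +1.5 kcal/mol; the gap, the 4-chlorophenyl member's barrier less the fluoro member's, goes from +1.6 kcal/mol to +1.3 kcal/mol: a move of 0.3 kcal/mol.

With 397 pairs of 293 reactions of this class counted, a gap moves by 0.7 kcal/mol in the median where a barrier moves by 0.9 kcal/mol (sizes alone), and by 1.5 kcal/mol or less in eight pairs of ten; of the 225 pairs whose gap is called in the gas phase, the order is kept in the conductor-like model of acetonitrile by 173, turned round by 1 and too close to call for 51; this pair is among those counted.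

With a further pair of the class in view, the gap in the conductor-like model of acetonitrile is estimated as the gap in the gas phase, plus or minus 1.5 kcal/mol in eight cases of ten; a single barrier moves further, though by less than twice as much: 0.9 kcal/mol in the median against 0.7 kcal/mol; none of these numbers says how accurate the continuum model is.

The gap of this pair moves by 0.3 kcal/mol, which lies within the 1.5 kcal/mol of eight in ten; and the order stands: the lower barrier is the fluoro member's in the gas phase and in the conductor-like model of acetonitrile.

How often such an estimate holds was counted on some computed cases of the class; for further cases it may hold less often.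

Outside that comparison, on the same geometries, the more reliable ωB97M-V/def2-TZVP gives gas-phase barriers of 31.9 kcal/mol for the fluoro member and 34.4 kcal/mol for the 4-chlorophenyl member.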